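`C=C/[CH:7]=[CH:2]\[CH:3]=[CH:8]/[CH2:1]C1CCCC1>>C=C[CH2:7]/[CH:2]=[CH:3]\[CH:8]=[CH:1]\C1CCCC1`

`C=C/[CH:7]=[CH:2]\[CH:3]=[CH:8]/[CH2:1]c1ccoc1>>C=C[CH2:7]/[CH:2]=[CH:3]\[CH:8]=[CH:1]\c1ccoc1`

Each of the two reactions drawn here, read from left to right, is a [1,5]-sigmatropic hydrogen shift.

Same backbone in the cyclopentyl member and the 3-furyl member: an open carbon chain with three double bonds in a row. A vinyl end sits on C7, C7 is double-bonded to C2, C2 is single-bonded to C3, C3 is double-bonded to C8, and C8 is single-bonded to the methylene carbon C1. C1 carries H1 and the one group that varies.

Bond changes are the same for both: H1-C1 breaks and H1-C7 forms, so H1 passes from one end of the stretch C1, C8, C3, C2, C7 to the other. C1-C8 rises to a double bond, and so does C3-C2. C8-C3 drops to a single bond, and so does C2-C7.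

The varied group sits directly on C1, the atom that gives up H1. In the cyclopentyl member it is a saturated carbon ring of five atoms. In the 3-furyl member it is a furan ring, five atoms with one oxygen, joined through a ring carbon not adjacent to that oxygen.

Each product has C7 as a methylene carbon between the vinyl group and a conjugated pair of double bonds, C3-C2 and C1-C8, with the varied group on C1.

Electronic energy and the level B3LYP-D3(BJ)/def2-SVP apply to every barrier here; a barrier means, for both members, the height above the reactant at its lowest located minimum; the geometries come from the gas phase for both media; no lower barrier is named where the two lie within 1.0 kcal/mol.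

In the gas phase, the cyclopentyl member has a barrier of 39.8 kcal/mol and the 3-furyl member one of 36.4 kcal/mol: the 3-furyl member has the lower barrier, by 3.4 kcal/mol.

In a conductor-like polarizable continuum model of toluene the calculation gives 40.3 kcal/mol for the cyclopentyl member and 36.9 kcal/mol for the 3-furyl member, a gap of 3.4 kcal/mol with the 3-furyl member as the lower.

Between the gas phase and the conductor-like model of toluene the two barriers move by +0.5 kcal/mol (the cyclopentyl member) and +0.5 kcal/mol (the 3-furyl member); the gap, the 3-furyl member's barrier less the cyclopentyl member's, stays at -3.4 kcal/mol: unchanged to the tenth.

Over 243 counted pairs, made of 139 reactions of this class, the same change of medium moves a barrier by 0.3 kcal/mol in the median and a pair's gap by 0.1 kcal/mol, sizes without sign; eight of ten gaps move by 0.2 kcal/mol or less; taken over the 113 pairs whose gap is called in the gas phase: the same order in the conductor-like model of toluene in 109, the other order in none, too close to call in 4; the class's count takes in this pair too.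

If a further pair of this class is in question, take the gap in the gas phase as the estimate of the gap in the conductor-like model of toluene, usually to within 0.2 kcal/mol; a single barrier is another matter: its median move, 0.3 kcal/mol, is at least twice the gap's, 0.1 kcal/mol; how true the continuum model is lies outside these numbers.

Here the gap moves by 0.0 kcal/mol, which is within the allowance of 0.2 kcal/mol; the pair's order holds: the 3-furyl member has the lower barrier in the gas phase and in the conductor-like model of toluene.

How often such an estimate holds was counted on some computed cases of the class; for further cases it may hold less often.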